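Student: How high is the barrier when a methyl radical adds to this ring, and how long is the forming bond at the saddle point?

Tutor: Let us begin with what the forecaster could see: the structures, the bonds that change, the level and the medium. It saw no number of the calculation. Here is the reaction as drawn: `c1(C)c(cc2c(O)nc(C)nc2c1)CN(CC#C)[c:3]1ccc(C(=O)N[C@H](C(C)(C)C)C(O)=O)[c:5]([cH:6]1)F.[CH3:7]>>Oc1c2c(cc(c(c2)CN(CC#C)[C:3]2=CC=C(C(=O)N[C@H](C(C)(C)C)C(O)=O)[C:5](F)[C@H:6]2[CH3:7])C)nc(C)n1`. In kind, the step is an addition of a small carbon radical to a ring carbon of a six-membered aromatic ring. The bond that forms is C6-C7, between the ring carbon C6 and the methyl carbon C7. C6 carries a hydrogen and stands between C3, which bears the tertiary amino nitrogen, and C5, which bears fluorine. In the product, C5 carries the unpaired electron, and C5-C6 and C3-C6 are single bonds.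

From these structures the forecaster reasoned that the new bond would disturb the aromatic ring. It expected an electronic barrier for that reason. The forecaster argued that the free energy barrier should lie above the electronic one because two molecules would become one. The forecaster thought the nitrogen lone pair should stabilise the spin on C3. It expected the fluorine on C5 to help slightly. The methyl radical was thought to be weakly nucleophilic, so the forecaster expected little polar help from the ring. The forecaster assumed that the two groups flanking C6 would offset part of the electronic benefit. The forecaster concluded that the barrier should lie close to that of an unactivated ring. It expected an early transition state for an addition that should release energy, and it expected a long C6-C7 bond there.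

Now the calculation itself. For its energies, the zero is the separate molecules, in gas-phase free energy (298 K, 1 atm, low modes treated after Grimme). Behind both geometries and energies stands OrbMol v2, which is a neural network potential.

The step as a whole has a -4.1 kcal/mol reaction energy between the separate, relaxed molecules of both sides. How high is the transition state? The calculation arrives at a barrier that comes to 18.7 kcal/mol. The blind forecast of 18.0 kcal/mol for the barrier lies 0.7 kcal/mol under the calculated value. The path started from a single starting conformer.

Your second question concerns geometry, so let us look at the ring around C6. The calculation yields a C5-C6 distance of 1.38 Å at the path's reactant end and C3-C6 measuring 1.40 Å at the start of the path. Then come C5-C6 measuring 1.40 Å at the saddle and C3-C6 measuring 1.42 Å at the saddle point. The ring also has C5-C6 of length 1.49 Å at the end of the path and C3-C6 measuring 1.51 Å in the path's last minimum.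

Now the bond that forms. The optimised structures have C6-C7 at 1.55 Å at the path's end, and they have C6-C7 at 2.19 Å at the transition state. The guess of 2.29 Å for C6-C7 is 0.10 Å longer than the calculated value. The potential imitates ωB97M-V in def2-TZVPD. The energy of the separated reactants was raised by four tenths of a kcal/mol, a correction fitted to DFT on similar steps.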